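By what path do `O=C=CF` and `O=Cc1cccc(C(F)(F)F)c1` combine to the four-membered lactone `O=C1O[C@@H](c2cccc(C(F)(F)F)c2)[C@H]1F`, and how high is the barrier on that path?

In `O=[C:7]=[CH:1]F`, C1 carries a fluorine and a hydrogen and is doubly bonded to C7, which in turn is doubly bonded to the ketene oxygen. In `FC(F)(F)c1cccc([CH:5]=[O:9])c1`, C5 is the aldehyde carbon, doubly bonded to O9 and attached to a benzene ring with a trifluoromethyl group in the meta position. Two bonds form, C7-O9 and C1-C5. C1-C7 drops to a single bond, and C5-O9 drops to a single bond. In the product the fluorine is still on C1 and the aryl ring is still on C5, C7 is the lactone carbonyl carbon and O9 is the ring oxygen.

The forecaster reasoned that C7 would be strongly electrophilic and that O9 would be the nucleophilic site of the aldehyde. The first contact should then be O9 reaching toward C7, and C1-C5 should change only after C7-O9. The forecaster thought that C1 would be the nucleophilic end of the ketene and C5 the electrophilic carbonyl carbon. That pairing should become productive only once charge had built up in the attack of O9 on C7. The forecaster expected one concerted passage and no discrete zwitterion, because it reasoned that the gas phase would offer no solvation to hold separated charges. The ring should also be small enough for the second bond to follow smoothly once the first was committed. The transition state should be central. The forecaster judged the aldehyde oxygen to be a weak nucleophile and expected a barrier to match.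

Now the calculation. Energies are given in electronic energy at B3LYP-D3(BJ)/def2-SVP in the gas phase, unless something else is named, and a barrier is counted from the complex of the two partners. By bond order is meant the Wiberg bond order in the IAO basis, by charge the IAO charge. Along the path, the quantities to watch are the energy and the two new bonds. 1% into the stretch of the path in which the bonds change, the electronic energy at B3LYP-D3(BJ)/def2-SVP in the gas phase stands at 8.1 kcal/mol above the complex of the two partners; C1-C5 is 2.72 Å long (bond order 0.04), C7-O9 is 2.28 Å long (0.08).

Where does the transition state lie? The transition state lies at 23% of the stretch of the path in which the bonds change. The blind forecast that the transition state would be central does not hold: judged by how far the bond changes have come, the transition state is early.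

How high is that pass? The climb comes out as a 14.8 kcal/mol barrier in electronic energy above the complex of the two partners at B3LYP-D3(BJ)/def2-SVP in the gas phase. Beside it stands a 17.9 kcal/mol barrier in electronic energy above the complex of the two partners at ωB97M-V/def2-TZVP//B3LYP-D3(BJ)/def2-SVP in the gas phase. Turning to the height, the blind forecast of 28.0 kcal/mol for the barrier in electronic energy above the complex of the two partners at B3LYP-D3(BJ)/def2-SVP in the gas phase came out 13.2 kcal/mol too high.

Do the two new bonds change together or one after the other? The blind forecast that C7-O9 would change before C1-C5 along the path stays open: the calculation does not settle it. As to the shape of the path, the forecast that the path would run in one stage holds: along the path the bonds change in one stage.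

Next to look at is the same pair of bonds on the product side. 98% into the stretch of the path in which the bonds change, the electronic energy at B3LYP-D3(BJ)/def2-SVP in the gas phase stands at 19.4 kcal/mol below the complex of the two partners; C1-C5 is 1.61 Å long (bond order 0.90), C7-O9 is 1.39 Å long (0.97).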